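Look at the reaction as drawn: `c1ccc([N-:5][N+:1]#[CH:7])cc1.Clc1cccc([C:3]#[N:8])c1>>Clc1cccc(-[c:3]2[n:5](-c3ccccc3)[n:1][cH:7][n:8]2)c1`. Which groups sit on the reacting atoms? In `c1ccc([N-:5][N+:1]#[CH:7])cc1` a phenyl ring sits on N5, which carries the formal negative charge. Next to N5 stands N1, with the formal positive charge, and N1 is joined by a triple bond to C7. What does C7 carry? One hydrogen. In `Clc1cccc([C:3]#[N:8])c1` the triple bond runs between C3 and N8. N8 is the end atom of the cyano group and carries no substituent. C3 is attached to a benzene ring, and that ring has a chlorine atom with one ring carbon between its position and the carbon bearing the cyano group.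

As drawn, from left to right, this step is a 1,3-dipolar cycloaddition of a nitrile imine to a cyano group.

Which bonds change? Two bonds form, and each links one molecule to the other. C7-N8 closes between the hydrogen-bearing carbon and the end nitrogen of the cyano group. N5-C3 joins the phenyl-bearing nitrogen to the cyano carbon. And the two triple bonds? C7-N1 and N8-C3, triple as drawn in the reactants, each stand in the product as a bond of the new ring. What do you find in `Clc1cccc(-[c:3]2[n:8][cH:7][n:1][n:5]2-c2ccccc2)c1`? A five-membered ring of three nitrogens and two carbons, with the formal charges on N5 and N1 gone. In that ring, C3 bears the chlorophenyl ring, N5 the phenyl ring and C7 its hydrogen, while N1 and N8 carry no substituent.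

Counted from the separated molecules: electronic energies, gas phase, geometries from B3LYP-D3(BJ)/def2-SVP throughout. -10.3 kcal/mol: by so much this step's barrier moves from B3LYP/def2-SVP, 13.4 kcal/mol, to B3LYP-D3(BJ)/def2-SVP, 3.1 kcal/mol. Its class, 48 steps computed alike, has a median of -5.9 kcal/mol for that change, with eight of ten from -8.4 kcal/mol to -4.7 kcal/mol: this step lies under the lower end of that span. What carries over to a next step computed alike is the barrier at B3LYP/def2-SVP plus the class's median, with an allowance of 2.5 kcal/mol, as an estimate of the barrier at B3LYP-D3(BJ)/def2-SVP: the sum lay that near in eight of ten or more of the steps counted. The bare distance between this step's two barriers is 10.3 kcal/mol; the class's median added gives a sum of 7.5 kcal/mol, 4.4 kcal/mol away: outside the allowance. The 48 steps counted do not include this step.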